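`O=Cc1cccc([C:7]#[N+:6][S-:1])c1.CO[CH:3]=[CH2:4]`

Question: what is the barrier of this step, and which different numbers can be quoted for its one saddle point?

The first molecule carries a chain of three reacting atoms. C7 bears a benzene ring with a formyl group at the meta position and is triply bonded to N6. N6 has a formal positive charge and is bonded to S1, which has a formal negative charge. In the second molecule, C3 carries the methoxy group and C4 is the methylene end of the double bond. The reaction as drawn is `O=Cc1cccc([C:7]#[N+:6][S-:1])c1.CO[CH:3]=[CH2:4]>>CO[C@@H:3]1[S:1][N:6]=[C:7](c2cccc(C=O)c2)[CH2:4]1`. As drawn, from left to right, this step is a 1,3-dipolar cycloaddition of a nitrile sulfide to an alkene.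

Two bonds form, C7-C4 and S1-C3. The C4-C3 bond drops to a single bond, and the C7-N6 bond is drawn triple on the left and double on the right. The product as drawn holds a five-membered ring of one sulfur, one nitrogen and three carbon atoms.

Two questions are open. How high does the saddle point lie above the separated molecules? How far does that height move from one kind of energy to the next?

For the numbers that answer them, energies are given in electronic energy at ωB97M-V/def2-TZVP//B3LYP-D3(BJ)/def2-SVP in the gas phase, unless something else is named, and a barrier is counted from the separated molecules. The calculation assigns the step a barrier in electronic energy above the separated molecules at ωB97M-V/def2-TZVP//B3LYP-D3(BJ)/def2-SVP in the gas phase that comes to 8.3 kcal/mol.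

Zero-point energy is the next term, and with it the step has a barrier in electronic energy with zero-point energy above the separated molecules at ωB97M-V/def2-TZVP//B3LYP-D3(BJ)/def2-SVP in the gas phase that comes to 8.9 kcal/mol. Going from electronic energy to electronic energy with zero-point energy at B3LYP-D3(BJ)/def2-SVP in the gas phase moves the barrier, counted from the separated molecules, by 0.6 kcal/mol, which counts as about the same.

Enthalpy comes next, with a barrier in enthalpy above the separated molecules at ωB97M-V/def2-TZVP//B3LYP-D3(BJ)/def2-SVP in the gas phase that comes to 8.7 kcal/mol. Going from electronic energy to enthalpy at B3LYP-D3(BJ)/def2-SVP in the gas phase moves the barrier, counted from the separated molecules, by 0.4 kcal/mol, which counts as about the same.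

The free energy of activation is the difference in Gibbs free energy between the saddle point and the separated molecules in their standard state at a given temperature. The harmonic treatment gives the step a barrier in free energy (harmonic, 1 atm) above the separated molecules at ωB97M-V/def2-TZVP//B3LYP-D3(BJ)/def2-SVP in the gas phase that comes to 20.9 kcal/mol. Going from electronic energy to free energy (harmonic, 1 atm) at B3LYP-D3(BJ)/def2-SVP in the gas phase raises the barrier, counted from the separated molecules, by 12.6 kcal/mol.

The treatment of the low modes is the next choice, and the step then has a barrier in free energy (low modes after Grimme, 1 atm) above the separated molecules at ωB97M-V/def2-TZVP//B3LYP-D3(BJ)/def2-SVP in the gas phase that comes to 21.7 kcal/mol. Going from electronic energy to free energy (low modes after Grimme, 1 atm) at B3LYP-D3(BJ)/def2-SVP in the gas phase raises the barrier, counted from the separated molecules, by 13.4 kcal/mol.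

The standard state is the remaining choice. With the harmonic treatment, the molar standard state gives a barrier in free energy (harmonic, 1 M) above the separated molecules at ωB97M-V/def2-TZVP//B3LYP-D3(BJ)/def2-SVP in the gas phase that comes to 19.0 kcal/mol. Going from electronic energy to free energy (harmonic, 1 M) at B3LYP-D3(BJ)/def2-SVP in the gas phase raises the barrier, counted from the separated molecules, by 10.7 kcal/mol. With the low modes after Grimme, the same standard state gives a barrier in free energy (low modes after Grimme, 1 M) above the separated molecules at ωB97M-V/def2-TZVP//B3LYP-D3(BJ)/def2-SVP in the gas phase that comes to 19.8 kcal/mol. Going from electronic energy to free energy (low modes after Grimme, 1 M) at B3LYP-D3(BJ)/def2-SVP in the gas phase raises the barrier, counted from the separated molecules, by 11.5 kcal/mol.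

The step leads on to the ring as drawn. It has a reaction energy in electronic energy between the minima at the two ends of the path at B3LYP-D3(BJ)/def2-SVP in the gas phase that comes to -36.6 kcal/mol. It also has a reaction energy in electronic energy between the minima at the two ends of the path at ωB97M-V/def2-TZVP//B3LYP-D3(BJ)/def2-SVP in the gas phase that comes to -46.9 kcal/mol.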